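A: Seeing `CC[C:1](=O)[O:7]/[CH:4]=[N:9]/c1cccc([N+](=O)[O-])c1>>CC[C:1](=O)[N:9](c1cccc([N+](=O)[O-])c1)[CH:4]=[O:7]`, the forecaster reasoned that the imine nitrogen N9 would attack the carbonyl carbon C1 from inside the same molecule.

B: Before that reasoning goes on, what does the drawing itself say?

A: As drawn, from left to right, this step is a Mumm rearrangement.

B: Read me the bonds.

A: In the reactant C1 carries the ethyl chain and a carbonyl oxygen and is joined to O7. O7 is joined to C4, and C4 is double-bonded to N9, which bears the aryl ring with its nitro group in the meta position. The new bond N9-C1 forms and O7-C1 breaks. C4 keeps both neighbours: C4-O7 rises to a double bond and C4-N9 drops to a single bond. In the product N9 carries C1, C4 and the aryl ring, and C4 carries a hydrogen and O7.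

B: What would somebody with only these structures make of the attacking atom?

A: The forecaster judged N9 a weak nucleophile. It expected the nitro group to draw electron density out of the aryl ring, and it thought conjugation with that ring would flatten the lone pair on N9.

B: And the approach to C1?

A: The forecaster argued that the approach would be forced, with N9, C4, O7 and C1 drawn into one tight ring. C1 should be only modestly activated, though the forecaster mistakenly credited that activation to the ethyl group, which is a weak electron donor.

B: The leaving side?

A: O7 should depart decently, since it would become the carbonyl oxygen of a formyl group. From these points the forecaster inferred a figure for the barrier.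

B: What geometry did it picture at the saddle point?

A: The forecaster expected N9-C1 and O7-C1 both to be stretched. It guessed a length for each. The forecaster reasoned that making one bond and breaking the other would be balanced, so the transition state should lie central.

B: Now the calculation. How high is the climb?

A: Unless the sentence names something else, read every energy as free energy (harmonic, 1 M) at ωB97M-V/def2-TZVP on geometries from B3LYP-D3(BJ)/def2-SVP in the gas phase and every barrier as measured from the reactant at its lowest located minimum. On the geometries optimised at B3LYP-D3(BJ)/def2-SVP, the saddle point's and those of the minima on both sides, the barrier in free energy (harmonic, 1 M) above the reactant at its lowest located minimum in the gas phase comes to 22.0 kcal/mol at B3LYP-D3(BJ)/def2-SVP, 24.5 kcal/mol at B3LYP/6-31G(d), 27.7 kcal/mol at M06-2X/6-31G(d), 24.6 kcal/mol at ωB97X-D/def2-TZVP and 24.7 kcal/mol at ωB97M-V/def2-TZVP. The blind forecast of 30.0 kcal/mol for the barrier in free energy (harmonic, 1 M) above the reactant at its lowest located minimum at ωB97M-V/def2-TZVP//B3LYP-D3(BJ)/def2-SVP in the gas phase came out 5.3 kcal/mol too high.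

B: And the step as a whole?

A: For the whole step the calculation has a -8.0 kcal/mol reaction energy between the reactant and the product, each at its lowest located minimum, in free energy (harmonic, 1 M) at ωB97M-V/def2-TZVP//B3LYP-D3(BJ)/def2-SVP in the gas phase.

B: Does a continuum medium around the molecule move the barrier?

A: The barrier, counted from the reactant at its lowest located minimum, moves by 0.8 kcal/mol on the way from the gas phase into the SMD (solvation model based on density) continuum model of acetonitrile, at B3LYP-D3(BJ)/def2-SVP, in electronic energy: the two values count as about the same. The barrier, counted from the reactant at its lowest located minimum, falls by 1.1 kcal/mol on the way from the gas phase into the SMD (solvation model based on density) continuum model of toluene, at B3LYP-D3(BJ)/def2-SVP, in electronic energy.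

B: Turn to the two bonds. What are the reference points at the ends of the path?

A: The end points carry O7-C1 at 1.42 Å at the reactant end of the path and N9-C1 at 1.43 Å at the product end of the path.

B: And N9-C1 at the saddle point?

A: The optimised structure has N9-C1 at 1.94 Å at the transition state. The forecast of 1.85 Å for N9-C1 came out 0.09 Å too short, which counts as a hit.

B: O7-C1?

A: The same structure has O7-C1 at 1.85 Å. The forecast of 1.90 Å for O7-C1 came out 0.05 Å too long, which counts as a hit.

B: What do the bond orders say about the four bonds on the list?

A: Bond orders are Wiberg bond orders in the IAO basis and charges are IAO charges, at B3LYP-D3(BJ)/def2-SVP. The saddle point carries N9-C1 with a bond order of 0.39 at the transition state and O7-C1 with a bond order of 0.40. Around C4 the calculation has C4-O7 with a bond order of 1.41 and C4-N9 with a bond order of 1.49.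

B: What do the charges on the three atoms look like?

A: The calculation assigns a charge of -0.32 e on O7 at the reactant end of the path and a charge of -0.42 e on O7 at the transition state. Next stand a charge of -0.33 e on N9 at the reactant end of the path and a charge of -0.29 e on N9 at the transition state. Then come a charge of 0.54 e on C1 at the reactant end of the path and a charge of 0.50 e on C1 at the transition state.

B: How far have the two bonds come?

A: N9-C1 has made 37% of its change in bond order, and O7-C1 has made 56% of its change in bond order. On average the two forming and breaking bonds stand at 46% of their change in bond order.

B: And the position of the transition state on the path?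

A: The blind forecast that the transition state would be central holds: the transition state is central.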